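Which groups sit where? In `F/[CH:9]=[CH:5]/[CH:3]=[CH2:7].N#Cc1cccc([CH:2]=[O:8])c1>>N#Cc1cccc([C@H:2]2[CH2:7][CH:3]=[CH:5][C@@H:9](F)[O:8]2)c1` the fluorine stands on C9, at one end of the diene, and the 3-cyanophenyl group stands on C2, the carbonyl carbon of the aldehyde. The partner reaction uses the same diene with `[O:8]=[CH:2]C(F)F`, and the one change is the group on C2, now difluoromethyl. Two bonds form, C7-C2 and C9-O8, and a ring of six atoms closes. C3-C5 rises to a double bond, and C7-C3, C5-C9 and C2-O8 each drop to a single bond. The varied group therefore stands directly on an atom of a new bond.

What should such a swap do to the barrier? The forecaster reasoned that the diene would donate electrons into the empty orbital of the carbonyl. It judged that the question would be which group made C2 the better acceptor at the smaller price for losing the carbonyl double bond. The forecaster argued that the difluoromethyl group would draw electron density out of the carbonyl through the bonds, with no conjugation to sacrifice. It reasoned that the 3-cyanophenyl group would withdraw less and would conjugate with the carbonyl in the aldehyde, and that part of this conjugation would be lost at the transition state. The forecaster concluded that the difluoromethyl member would have the lower barrier and guessed a size for the gap.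

The setting, unless another is named: electronic energy, ωB97M-V/def2-TZVP//B3LYP-D3(BJ)/def2-SVP, the gas phase, with a barrier measured from the separated molecules. The blind forecast that the difluoromethyl member would have the lower barrier holds: the barrier in electronic energy above the separated molecules at ωB97M-V/def2-TZVP//B3LYP-D3(BJ)/def2-SVP in the gas phase for the 3-cyanophenyl member, 20.6 kcal/mol, is higher than that for the difluoromethyl member, 15.8 kcal/mol. On the size of the gap, the blind forecast of 3.0 kcal/mol for the gap by which the difluoromethyl member would lie below the other, both barriers taken in electronic energy above the separated molecules at ωB97M-V/def2-TZVP//B3LYP-D3(BJ)/def2-SVP in the gas phase, came out 1.8 kcal/mol too small, which counts as a hit.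

How far apart do the two barriers stand? The barrier in electronic energy above the separated molecules at ωB97M-V/def2-TZVP//B3LYP-D3(BJ)/def2-SVP in the gas phase of the difluoromethyl member lies 4.8 kcal/mol below that of the 3-cyanophenyl member. Does that order hang on the method? The barrier in electronic energy above the separated molecules at B3LYP-D3(BJ)/def2-SVP in the gas phase for the 3-cyanophenyl member, 15.7 kcal/mol, is higher than that for the difluoromethyl member, 9.5 kcal/mol.

What has to be known now is what the transition states look like, one bond at a time. The bond to inspect is C7-C2, at the carbon that carries the varied group. In the optimised structures, C7-C2 at the transition state of the difluoromethyl member, 2.01 Å, is shorter than that bond at the transition state of the 3-cyanophenyl member, 2.08 Å. By bond order is meant the Wiberg bond order in the IAO basis, at B3LYP-D3(BJ)/def2-SVP. What share of its change in bond order has C7-C2 made? The share of its change in bond order that C7-C2 has made at the transition state of the 3-cyanophenyl member, 45%, and that at the transition state of the difluoromethyl member, 46%, are about the same.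

And the bond at the oxygen, C9-O8? C9-O8 at the transition state of the difluoromethyl member, 2.15 Å, is longer than that bond at the transition state of the 3-cyanophenyl member, 1.97 Å. By bond order, the share of its change in bond order that C9-O8 has made at the transition state of the 3-cyanophenyl member, 35%, is larger than that at the transition state of the difluoromethyl member, 24%. How do the two new bonds stand inside the difluoromethyl member? At the transition state of the difluoromethyl member, C7-C2 is further along than C9-O8. Where does each saddle point lie on the path as a whole? The transition state of the 3-cyanophenyl member is central, and the transition state of the difluoromethyl member is early.

And where does the step end? The reaction energy in electronic energy between the separate, relaxed molecules of the two sides at ωB97M-V/def2-TZVP//B3LYP-D3(BJ)/def2-SVP in the gas phase for the 3-cyanophenyl member, -30.1 kcal/mol, is higher than that for the difluoromethyl member, -41.1 kcal/mol. Does the C9-O8 distance at the transition state go along with the barrier in this pair?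

In this pair the lower barrier in electronic energy above the separated molecules at ωB97M-V/def2-TZVP//B3LYP-D3(BJ)/def2-SVP in the gas phase goes with the longer C9-O8 distance at the transition state.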